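Same two starting materials, two possible products. The azide `C=C[N:8]=[N+:7]=[N-:9]` meets the alkyne `O=[N+]([O-])c1cccc([C:1]#[CH:5])c1`, and a chemist mixing them faces one plain question: which end of the one bonds to which end of the other? In the azide, N8 carries the vinyl group, N7 is the middle nitrogen and N9 is the terminal one. In the alkyne, C1 carries the nitrophenyl ring and C5 carries the hydrogen. Both ends of the nitrogen chain must find a carbon, and there are two ways to pair them.

The substituted carbon at terminal nitrogen path pairs N9 with C1 and N8 with C5: `C=C[N:8]=[N+:7]=[N-:9].O=[N+]([O-])c1cccc([C:1]#[CH:5])c1>>C=C[n:8]1[n:7][n:9][c:1](-c2cccc([N+](=O)[O-])c2)[cH:5]1`. The new bonds are N8-C5 and N9-C1. The substituted carbon at substituted nitrogen path swaps the partners: `C=C[N:8]=[N+:7]=[N-:9].O=[N+]([O-])c1cccc([C:1]#[CH:5])c1>>C=C[n:8]1[n:7][n:9][cH:5][c:1]1-c1cccc([N+](=O)[O-])c1`. Its new bonds are N8-C1 and N9-C5. Either way the product holds a five-membered ring of three nitrogens and two carbons, with the vinyl group on a ring nitrogen and the nitrophenyl ring on a ring carbon. What differs is the placing of those two groups around the ring.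

The open questions are practical ones. How long are the new bonds at each transition state? How high is each barrier? Does the calculation separate the two paths, and what differs between their transition states?

Length is one measure of a forming bond and bond order is another. By bond order is meant the Wiberg bond order in the IAO basis, at B3LYP-D3(BJ)/def2-SVP.

Take the substituted carbon at terminal nitrogen path. In the optimised structure, N8-C5 at the transition state of the substituted carbon at terminal nitrogen path, 2.16 Å, is shorter than N9-C1, 2.23 Å. The two forming bonds have made 22% of their change in bond order on average at the transition state of the substituted carbon at terminal nitrogen path.

Now the partners swap. In the optimised structure of the other path, N9-C5 at the transition state of the substituted carbon at substituted nitrogen path, 2.09 Å, is shorter than N8-C1, 2.26 Å. The two forming bonds have made 22% of their change in bond order on average at the transition state of the substituted carbon at substituted nitrogen path.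

Next come the energies. Energies are given in electronic energy at ωB97M-V/def2-TZVP//B3LYP-D3(BJ)/def2-SVP in the gas phase and a barrier is counted from the separated molecules, unless something else is named. With both paths in view, the barrier in electronic energy above the separated molecules at ωB97M-V/def2-TZVP//B3LYP-D3(BJ)/def2-SVP in the gas phase on the substituted carbon at substituted nitrogen path, 19.8 kcal/mol, and that on the substituted carbon at terminal nitrogen path, 20.7 kcal/mol, are about the same. Stated as a single gap, the barrier in electronic energy above the separated molecules at ωB97M-V/def2-TZVP//B3LYP-D3(BJ)/def2-SVP in the gas phase of the substituted carbon at terminal nitrogen path and that of the substituted carbon at substituted nitrogen path lie 0.9 kcal/mol apart, which counts as about the same. On the question of a verdict, the substituted carbon at substituted nitrogen path and the substituted carbon at terminal nitrogen path lie too close to name a winner.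

What, then, can be said of the two transition states? On their place along the paths, the transition state is early in both paths. Setting the bonding side by side, the mean share of their change in bond order that the two forming bonds have made at the transition state of the substituted carbon at substituted nitrogen path, 22%, and that at the transition state of the substituted carbon at terminal nitrogen path, 22%, are about the same. How evenly do the two new bonds move on each path? In the calculation, the synchronicity at the transition state of the substituted carbon at terminal nitrogen path, 0.96, is larger than that at the transition state of the substituted carbon at substituted nitrogen path, 0.88. Looking at one pair of bonds, N8-C5 and N9-C1 are about equally far along at the transition state of the substituted carbon at terminal nitrogen path.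

Then the two products. For the step as a whole, the reaction energy in electronic energy between the separate, relaxed molecules of the two sides at ωB97M-V/def2-TZVP//B3LYP-D3(BJ)/def2-SVP in the gas phase on the substituted carbon at substituted nitrogen path, -70.4 kcal/mol, is higher than that on the substituted carbon at terminal nitrogen path, -74.2 kcal/mol.

A second view of the two barriers comes from the method behind the geometries: the barrier in electronic energy above the separated molecules at B3LYP-D3(BJ)/def2-SVP in the gas phase on the substituted carbon at substituted nitrogen path, 13.4 kcal/mol, is lower than that on the substituted carbon at terminal nitrogen path, 14.7 kcal/mol.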